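A: The bonds come straight from `N(C[CH:5]=[CH2:2])(c1[c:3]c(Cl)nc(SCc2ccc3ccccc3c2)n1)C(C)=O>>c1(nc(Cl)[c:3]2c(N(C(C)=O)C[C@H:5]2[CH2:2])n1)SCc1cc2c(cccc2)cc1`. C5-C3 forms, C2-C5 falls to a single bond, and no bond is drawn breaking.

B: What are C3 and C5 in the reactant?

A: C3 belongs to the six-membered ring with two ring nitrogens, and it carries the unpaired electron. One neighbour of C3 bears the chlorine; the other bears the amide nitrogen. That nitrogen holds the acetyl group and the allyl group, whose inner alkene carbon is C5 and whose terminal carbon is C2.

B: And the product?

A: A new five-membered ring shares an edge with the six-membered ring, and a methylene group bearing the unpaired electron is attached to it. In kind, the step is an attack of an aryl radical on an allyl group that closes a five-membered ring.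

B: How long are the two bonds at the transition state?

A: The computed structure shows C5-C3 measuring 2.41 Å in the transition state and C2-C5 measuring 1.34 Å at the saddle point.

B: What do the two outer pictures give for comparison?

A: The computation returns C2-C5 at 1.32 Å at the path's start. On the other side stand C2-C5 measuring 1.49 Å at the product end and C5-C3 measuring 1.51 Å in the path's last minimum.

B: Then the energies: how high does the barrier lie?

A: For the energies, take the setting: gas-phase electronic energy, with barriers measured from the reactant-side minimum. The structures and energies are those of OrbMol v2, a neural network potential. The climb comes out as a barrier of 1.9 kcal/mol. The barrier rests on a single starting conformer.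

B: And the balance of the whole step?

A: The computation gives a reaction energy of -39.2 kcal/mol, from the first minimum to the last. The potential mimics ωB97M-V in def2-TZVPD.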